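Let us put the step on the board: `CC(C)(C1CC1)[C:4]#[CH:1].C[B:5](C)[Cl:7]>>CC(C)(C1CC1)/[C:4](=[CH:1]/[Cl:7])[B:5](C)C`. Two bonds have to form, C4-B5 and C1-Cl7, and one has to break, B5-Cl7. C4 and C1 stay joined, drawn as a triple bond on the left and as a double bond on the right. The alkyne carries a quaternary carbon with two methyl groups and a three-membered ring. C4 is the alkyne carbon bonded to that quaternary carbon, and C1 is the terminal one, bearing its hydrogen. B5 carries two methyl groups beside Cl7.

The step drawn here, read from left to right, is a haloboration of an alkyne, boron and the halogen adding to one side over four centres.

What do we mean when we speak of the barrier of this step? How high is the saddle point, what becomes of that number as we pass from one kind of energy to the next, and what becomes of it when we keep the geometries and change the level?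

We fix our convention now: here the level is ωB97M-V/def2-TZVP//B3LYP-D3(BJ)/def2-SVP in the gas phase, energies are told in electronic energy and a barrier is measured from the separated molecules, save where something else is named. In the calculation, the saddle point carries a 20.9 kcal/mol barrier at ωB97M-V/def2-TZVP//B3LYP-D3(BJ)/def2-SVP in the gas phase, in electronic energy, above the separated molecules.

Now we walk through the kinds of energy, starting from this bare electronic value. Zero-point energy is the next stop, with a 22.4 kcal/mol barrier at ωB97M-V/def2-TZVP//B3LYP-D3(BJ)/def2-SVP in the gas phase, in electronic energy with zero-point energy, above the separated molecules. Taken as a shift, going from electronic energy to electronic energy with zero-point energy at B3LYP-D3(BJ)/def2-SVP in the gas phase raises the barrier, counted from the separated molecules, by 1.5 kcal/mol. Enthalpy comes next, with a 21.5 kcal/mol barrier at ωB97M-V/def2-TZVP//B3LYP-D3(BJ)/def2-SVP in the gas phase, in enthalpy, above the separated molecules. As a shift, going from electronic energy to enthalpy at B3LYP-D3(BJ)/def2-SVP in the gas phase moves the barrier, counted from the separated molecules, by 0.6 kcal/mol: the two values count as about the same. Then we reach free energy, where the harmonic treatment gives a 36.2 kcal/mol barrier at ωB97M-V/def2-TZVP//B3LYP-D3(BJ)/def2-SVP in the gas phase, in free energy (harmonic, 1 atm), above the separated molecules. As a shift, going from electronic energy to free energy (harmonic, 1 atm) at B3LYP-D3(BJ)/def2-SVP in the gas phase raises the barrier, counted from the separated molecules, by 15.3 kcal/mol. With the low modes after Grimme, we write down a 36.4 kcal/mol barrier at ωB97M-V/def2-TZVP//B3LYP-D3(BJ)/def2-SVP in the gas phase, in free energy (low modes after Grimme, 1 atm), above the separated molecules. In the same way, going from electronic energy to free energy (low modes after Grimme, 1 atm) at B3LYP-D3(BJ)/def2-SVP in the gas phase raises the barrier, counted from the separated molecules, by 15.5 kcal/mol.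

The standard state of a free energy for dissolved molecules is the agreed reference concentration at which each species is counted. The harmonic treatment on that footing comes to a 34.3 kcal/mol barrier at ωB97M-V/def2-TZVP//B3LYP-D3(BJ)/def2-SVP in the gas phase, in free energy (harmonic, 1 M), above the separated molecules. Alongside it, going from electronic energy to free energy (harmonic, 1 M) at B3LYP-D3(BJ)/def2-SVP in the gas phase raises the barrier, counted from the separated molecules, by 13.4 kcal/mol. With the low modes after Grimme once more, we write down a 34.5 kcal/mol barrier at ωB97M-V/def2-TZVP//B3LYP-D3(BJ)/def2-SVP in the gas phase, in free energy (low modes after Grimme, 1 M), above the separated molecules. Alongside that, going from electronic energy to free energy (low modes after Grimme, 1 M) at B3LYP-D3(BJ)/def2-SVP in the gas phase raises the barrier, counted from the separated molecules, by 13.6 kcal/mol.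

Now we hold the structures still and change the level. Side by side, one set of structures, the saddle point and the minima on both sides as optimised at B3LYP-D3(BJ)/def2-SVP, gives a barrier in electronic energy above the separated molecules in the gas phase of 18.3 kcal/mol at B3LYP-D3(BJ)/def2-SVP, 17.8 kcal/mol at PBE0-D3(BJ)/def2-TZVP, 21.3 kcal/mol at ωB97X-D/6-311+G(d,p), 19.6 kcal/mol at ωB97X-D/def2-SVP and 20.9 kcal/mol at ωB97M-V/def2-TZVP. We take the shifts against the level of the geometries one pair at a time. For the first pair, from B3LYP-D3(BJ)/def2-SVP to PBE0-D3(BJ)/def2-TZVP//B3LYP-D3(BJ)/def2-SVP the barrier, counted from the separated molecules, moves by 0.5 kcal/mol: the two values count as about the same; both barriers are in electronic energy in the gas phase. For the second pair, from B3LYP-D3(BJ)/def2-SVP to ωB97X-D/def2-SVP//B3LYP-D3(BJ)/def2-SVP the barrier, counted from the separated molecules, rises by 1.3 kcal/mol; both barriers are in electronic energy in the gas phase. For the third pair, from B3LYP-D3(BJ)/def2-SVP to ωB97X-D/6-311+G(d,p)//B3LYP-D3(BJ)/def2-SVP the barrier, counted from the separated molecules, rises by 3.0 kcal/mol; both barriers are in electronic energy in the gas phase.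

Where does the step lead? The product is `C[B:5](C)/[C:4](=[CH:1]\[Cl:7])C(C)(C)C1CC1`, with boron on C4 and chlorine on C1. The step shows a reaction energy of -4.3 kcal/mol at B3LYP-D3(BJ)/def2-SVP in the gas phase, in electronic energy, between the minima at the two ends of the path. It also shows a reaction energy of -2.3 kcal/mol at ωB97M-V/def2-TZVP//B3LYP-D3(BJ)/def2-SVP in the gas phase, in electronic energy, between the minima at the two ends of the path.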